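Let us begin with what the forecaster has on the board and what it lacks: it sees the structures, the bonds that change, the level, the medium and the question, and it sees no number of the calculation. We write the step out the same way: `C[Si](C)(C)O/[CH:2]=[CH:3]/[CH:1]=[CH2:6].FC(F)[CH:7]=[O:5]>>C[Si](C)(C)O[C@@H:2]1[CH:3]=[CH:1][CH2:6][C@H:7](C(F)F)[O:5]1`. The step drawn here, read from left to right, is a hetero-Diels-Alder reaction of a diene with a heterodienophile. Partner A is `[CH2:6]=[CH:1]/[CH:3]=[CH:2]/O[Si](C)(C)C`, which bears C1, C2, C3 and C6, and partner B is `[O:5]=[CH:7]C(F)F`, which bears O5 and C7.

Let us read the drawing slowly. In partner A the chain runs C2, C3, C1, C6, with the silyloxy group on C2 and a methylene end at C6. In partner B the carbonyl carbon C7 carries the difluoromethyl group and a double bond to O5. Two bonds form, C6-C7 and C2-O5. The product is drawn with a six-membered ring. In that drawing C1-C3 rises to a double bond, C3-C2 and C6-C1 each drop to a single bond, and C7-O5 drops to a single bond as well.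

From these structures the forecaster reasoned that the silyloxy group would push electron density onto C6. C6 should then reach for the carbonyl carbon C7, and C2 should bond to O5. The forecaster argued that C6-C7 would carry the electronic driving force. It expected C6-C7 to be the shorter of the two at the transition state, and it expected C2-O5 to be long. The forecaster thought the aldehyde would face a real barrier with no catalyst present. The forecaster assumed that the two fluorines would lower that barrier against a plain aliphatic aldehyde. The forecaster concluded that one bond well formed and the other barely started would give a central transition state overall.

We turn to the calculation now, and we take the energies before the geometry. Unless something else is named, barriers are counted from the separated molecules and given in electronic energy, in the gas phase, at ωB97M-V/def2-TZVP//B3LYP-D3(BJ)/def2-SVP. The path computed for this step runs through the endo saddle point. Across the arrow the calculation has a reaction energy of -38.7 kcal/mol between the separate, relaxed molecules of the two sides, in electronic energy at ωB97M-V/def2-TZVP//B3LYP-D3(BJ)/def2-SVP in the gas phase. Now the climb to the saddle point. On the geometries optimised at B3LYP-D3(BJ)/def2-SVP, the saddle point's and those of the minima on both sides, the barrier in electronic energy above the separated molecules in the gas phase comes to 3.9 kcal/mol at B3LYP-D3(BJ)/def2-SVP, 12.3 kcal/mol at B3LYP/6-31G(d), 8.7 kcal/mol at M06-2X/6-311+G(d,p), 10.7 kcal/mol at M06-2X/def2-TZVP and 10.8 kcal/mol at ωB97M-V/def2-TZVP. The blind forecast of 16.0 kcal/mol for the barrier in electronic energy above the separated molecules at ωB97M-V/def2-TZVP//B3LYP-D3(BJ)/def2-SVP in the gas phase turned out 5.2 kcal/mol too high.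

Next we go to the saddle point itself, which carries a single imaginary frequency of 436i cm-1. C6-C7 makes up 86% of the stretching of the two forming bonds in the imaginary mode, and C2-O5 makes up 14% of the stretching of the two forming bonds in the imaginary mode. The optimised structure has C6-C7 measuring 1.99 Å at the transition state. The forecast of 2.02 Å for C6-C7 turned out 0.03 Å too long, which counts as a hit. For the carbon-oxygen contact the structure has C2-O5 measuring 2.25 Å. The forecast of 2.50 Å for C2-O5 turned out 0.25 Å too long. To keep the finish in view, we note C6-C7 measuring 1.53 Å at the product end of the path and C2-O5 measuring 1.43 Å.

Next we want the electrons on the board as well. Charges are IAO charges and bond orders are Wiberg bond orders in the IAO basis, at B3LYP-D3(BJ)/def2-SVP. Between the two molecules, partner A has given up 0.32 e of charge at the transition state, and partner B has taken up 0.32 e of charge at the transition state. On the receiving side we set O5 with a charge of -0.36 e at the reactant end of the path beside O5 with a charge of -0.51 e at the transition state. Its neighbour gives C7 with a charge of 0.24 e at the reactant end of the path beside C7 with a charge of 0.15 e at the transition state.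

Now we go round the ring bond by bond. The old diene chain shows a C1-C3 bond order of 1.43, a C6-C1 bond order of 1.38 and a C3-C2 bond order of 1.39. The carbonyl group shows a C7-O5 bond order of 1.47. The new bonds come to a C6-C7 bond order of 0.48 and a C2-O5 bond order of 0.20. How far have these two come? C6-C7 has made 47% of its change in bond order, and C2-O5 has made 21% of its change in bond order. The two forming bonds have made 34% of their change in bond order on average. The blind forecast that the transition state would be central does not hold: the saddle point is early.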